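`C/[C:3](CC#N)=[S+:2]\[O-:9].c1coc([C:4]#[CH:5])n1`

Start with what hangs on the reacting atoms. Carbon C3 of `C/[C:3](CC#N)=[S+:2]\[O-:9]` carries a methyl group and a cyanomethyl group, and it is doubly bonded to sulfur S2, which in turn carries oxygen O9. As drawn, the sulfur has a formal plus charge and the oxygen a formal minus charge; the methyl group stands cis to O9 and the cyanomethyl group trans to it. The cyano group sits one methylene away from C3, so neither of its atoms is a reacting atom. The other molecule, `c1coc([C:4]#[CH:5])n1`, is a terminal triple bond joined to an oxazole. C4 carries that five-membered ring, attached at the ring carbon that lies between its oxygen and its nitrogen, and C5 carries one hydrogen.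

The two molecules join across the chain of C3, S2 and O9. Two bonds form. C3-C5 forms, tying the carbon with the two side groups to the hydrogen-bearing end of the triple bond. O9-C4 forms, tying the oxygen to the oxazole-bearing end. C3-S2 drops to a single bond, and C5-C4 drops to a double bond.

The product is `C[C@:3]1(CC#N)[S:2][O:9][C:4](c2ncco2)=[CH:5]1`, a five-membered ring that runs C3, S2, O9, C4, C5 and back to C3, with the sulfur and the oxygen as neighbours. The methyl and cyanomethyl groups both stay on C3, which now has four different groups around it: those two, S2 and C5. It is a stereocentre, and the product is drawn as one enantiomer. The oxazole stays on C4, which also carries O9, and the hydrogen stays on C5. Sulfur and oxygen carry no formal charge in the product as drawn.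

This reaction's class has a card, which rests on 43 reactions of our own computing; each is, as drawn, a 1,3-dipolar cycloaddition of a sulfine (a thiocarbonyl oxide) to an alkyne, and has a path that joins its two ends; all of them are computed here along the path that bonds the substituted carbon of the alkyne to the oxygen end of the dipole, and vary in the group trans to the oxygen on the thiocarbonyl S-oxide's methyl-bearing carbon and in the group on the triple bond. The level is ωB97M-V/def2-TZVP//B3LYP-D3(BJ)/def2-SVP in the gas phase, the energies are electronic, and a barrier counts from the separated molecules. Eight of ten barriers of the card lie between 18.5 kcal/mol and 23.8 kcal/mol; the median is 21.2 kcal/mol. Tried on its own members, each left out in turn, the median of the others misses the calculated barrier by 1.7 kcal/mol on the mean; 60% of these estimates lie within two kcal/mol. This reaction's own estimate, made without it, is 21.0 kcal/mol. Computed for this reaction itself, the barrier is 23.2 kcal/mol. Against the card's middle eight tenths this barrier lies inside the span. At 2.2 kcal/mol too low, the estimate's miss is about as large as the card's mean error of 1.7 kcal/mol. At the saddle point, C3-C5: between 2.06 Å and 2.26 Å in eight of ten of the card's reactions, 2.13 Å by the card's estimate, 2.07 Å in the calculation; O9-C4: between 2.08 Å and 2.44 Å in eight of ten of the card's reactions, 2.28 Å by the card's estimate, 2.47 Å in the calculation. By how far its bonds have changed, this is an early transition state.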